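`CCOC(=O)C[C:2](=[O:8])[CH2:6][SiH3:3]`

Start with what sits around the reacting atoms. C2 carries the ketone oxygen O8. On one side of C2 is a methylene leading to the ethyl ester group, and on the other is the methylene C6, which holds the silyl silicon Si3 with its three hydrogens. Here is the step as drawn: `CCOC(=O)C[C:2](=[O:8])[CH2:6][SiH3:3]>>CCOC(=O)C[C:2]([O:8][SiH3:3])=[CH2:6]`.

As drawn, from left to right, this step is a 1,3-shift of a silyl group from carbon to oxygen.

Reading the two structures, Si3-O8 forms and Si3-C6 breaks, while C2-O8 drops to a single bond and C6-C2 rises to a double bond. What should that cost? The forecaster pictured a ring of Si3, C6, C2 and O8 at the saddle point, with silicon bridging carbon and oxygen. It reasoned that silicon would tolerate such bridging well. It also reasoned that Si3-C6 must stretch before Si3-O8 forms, and that charge would build up around the ring. The forecaster concluded that this ring and this stretching would set the height of the climb.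

Where the step should end was a separate question. The forecaster reasoned that the silicon-oxygen bond would be much stronger than the silicon-carbon bond. It expected the swap of a carbonyl double bond for a weaker carbon-carbon double bond to take back part of that gain. The forecaster concluded that the gain should outweigh the loss.

Now for the calculation. Unless something else is named, an energy here is an electronic energy at ωB97M-V/def2-TZVP on geometries from B3LYP-D3(BJ)/def2-SVP in the gas phase, and a barrier is counted from the reactant at its lowest located minimum.

How high is the climb? The step faces a barrier of 29.1 kcal/mol in electronic energy above the reactant at its lowest located minimum at ωB97M-V/def2-TZVP//B3LYP-D3(BJ)/def2-SVP in the gas phase. The blind forecast of 33.0 kcal/mol for the barrier in electronic energy above the reactant at its lowest located minimum at ωB97M-V/def2-TZVP//B3LYP-D3(BJ)/def2-SVP in the gas phase came out 3.9 kcal/mol too high.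

That figure can be restated in other kinds of energy. Zero-point motion gives a barrier of 28.3 kcal/mol in electronic energy with zero-point energy above the reactant at its lowest located minimum at ωB97M-V/def2-TZVP//B3LYP-D3(BJ)/def2-SVP in the gas phase. Enthalpy is the next kind, and there the step has a barrier of 27.9 kcal/mol in enthalpy above the reactant at its lowest located minimum at ωB97M-V/def2-TZVP//B3LYP-D3(BJ)/def2-SVP in the gas phase. Free energy with plain harmonic modes gives a barrier of 29.5 kcal/mol in free energy (harmonic, 1 atm) above the reactant at its lowest located minimum at ωB97M-V/def2-TZVP//B3LYP-D3(BJ)/def2-SVP in the gas phase. The low-mode treatment gives a barrier of 29.1 kcal/mol in free energy (low modes after Grimme, 1 atm) above the reactant at its lowest located minimum at ωB97M-V/def2-TZVP//B3LYP-D3(BJ)/def2-SVP in the gas phase.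

The standard state is the fixed concentration to which a free energy refers each dissolved species. On that footing the harmonic treatment gives a barrier of 29.5 kcal/mol in free energy (harmonic, 1 M) above the reactant at its lowest located minimum at ωB97M-V/def2-TZVP//B3LYP-D3(BJ)/def2-SVP in the gas phase. The low-mode treatment then gives a barrier of 29.1 kcal/mol in free energy (low modes after Grimme, 1 M) above the reactant at its lowest located minimum at ωB97M-V/def2-TZVP//B3LYP-D3(BJ)/def2-SVP in the gas phase.

The starting point of the count is a choice too. The path itself leaves from a minimum of its own. The step then has a barrier of 27.7 kcal/mol in electronic energy above the minimum at the reactant end of the path at ωB97M-V/def2-TZVP//B3LYP-D3(BJ)/def2-SVP in the gas phase.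

Last comes where the step leads. The path has a reaction energy in electronic energy between the minima at the two ends of the path at ωB97M-V/def2-TZVP//B3LYP-D3(BJ)/def2-SVP in the gas phase that comes to -8.9 kcal/mol. It also has a reaction energy in electronic energy between the minima at the two ends of the path at B3LYP-D3(BJ)/def2-SVP in the gas phase that comes to -6.2 kcal/mol. The two sides have a reaction energy in electronic energy between the separate, relaxed molecules of the two sides at ωB97M-V/def2-TZVP//B3LYP-D3(BJ)/def2-SVP in the gas phase that comes to -7.7 kcal/mol. The blind forecast of -12.0 kcal/mol for the reaction energy in electronic energy between the separate, relaxed molecules of the two sides at ωB97M-V/def2-TZVP//B3LYP-D3(BJ)/def2-SVP in the gas phase came out 4.3 kcal/mol too low.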